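What happens to the bonds in `CS[C@H]1C[C@@:2]2(C)[N:8]=[N:5][C@@H:7]1[N:4]=[N:9]2>>CS[C@H]1C[C:2](C)=[N:8][N:5]=[CH:7]1.[N:4]#[N:9]`, and how high is the energy on the way?

Good question, and we can start from the drawing alone. C2 carries a methyl group, while C7 carries a hydrogen. The methylthio group stands on the ring carbon next to C7, and a methylene links that carbon to C2. Three bridges join C2 and C7: this two-carbon bridge, the nitrogen pair N8 and N5, and the nitrogen pair N4 and N9. Each nitrogen pair is drawn with a double bond.

Now compare the two sides of the arrow. C2-N9 breaks and N4-C7 breaks, so N4 and N9 leave as dinitrogen. C2-N8 rises to a double bond, C7-N5 rises to a double bond, N4-N9 rises to a triple bond, and N5-N8 drops to a single bond. The step drawn here, read from left to right, is a retro-Diels-Alder loss of dinitrogen from the bicyclic adduct of an azine and an alkene.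

Before any numbers, here is how a forecaster argued from the structures alone. The forecaster reasoned that a very stable triple bond would form and that the step would release much energy, so the transition state should be early. The forecaster thought that the methyl group would stabilise developing radical or cationic character at C2, so C2-N9 should lengthen ahead of N4-C7. The forecaster argued that the orbitals of the departing bridge would have to reorganise before dinitrogen could leave, so a barrier should remain despite the favourable energy. The forecaster expected one transition state and one continuous stage with no intermediate.

Now let us follow the path in the calculation. Barriers are counted from the minimum at the reactant end of the path; unless something else is named they are given in electronic energy, in the gas phase, at B3LYP-D3(BJ)/def2-SVP. Alongside that, the bond orders are of Wiberg's kind, in the IAO basis.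

Take C2-N9 and N4-C7, the two bonds that break. 24% into the stretch of the path in which the bonds change, the electronic energy at B3LYP-D3(BJ)/def2-SVP in the gas phase stands at 8.0 kcal/mol above the minimum at the reactant end of the path; C2-N9 is 1.77 Å long (bond order 0.62), N4-C7 is 1.75 Å long (0.65).

Where does the transition state lie? The transition state comes at 28% of the stretch of the path in which the bonds change. The blind forecast that the transition state would be early does not hold: judged by how far the bond changes have come at the transition state, 40% on average (under 40% early, over 60% late), the transition state is central; the per cent of the stretch says where it lies on the way, which is another measure.

And how do C2-N9 and N4-C7 compare at that saddle point? At the transition state, C2-N9 and N4-C7 are about equally far along.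

How high is the barrier there? The calculation finds a barrier of 11.2 kcal/mol in electronic energy above the minimum at the reactant end of the path at ωB97M-V/def2-TZVP//B3LYP-D3(BJ)/def2-SVP in the gas phase. For the path itself there is a barrier of 8.3 kcal/mol in electronic energy above the minimum at the reactant end of the path at B3LYP-D3(BJ)/def2-SVP in the gas phase. The blind forecast of 28.0 kcal/mol for the barrier in electronic energy above the minimum at the reactant end of the path at B3LYP-D3(BJ)/def2-SVP in the gas phase was 19.7 kcal/mol too high.

Do C2-N9 and N4-C7 change together along the path, or one after the other? The blind forecast that C2-N9 would change before N4-C7 along the path does not hold: along the path C2-N9 and N4-C7 change together. For the two midpoints, C2-N9 is half changed at 34% of the stretch of the path in which the bonds change, and N4-C7 is half changed at 35% of that stretch.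

And how many stages does the path have? The blind forecast that the path would run in one stage holds: the path runs in one stage.

Look again at the two bonds that break, C2-N9 and N4-C7. 96% into the stretch of the path in which the bonds change, the electronic energy at B3LYP-D3(BJ)/def2-SVP in the gas phase stands at 20.6 kcal/mol below the minimum at the reactant end of the path; C2-N9 is 2.44 Å long (bond order 0.05), N4-C7 is 2.43 Å long (0.06).

At 96% of that stretch the path is not yet at its end: the energy there lies 16.5 kcal/mol above the minimum at the product end of the path. The whole step has a reaction energy in electronic energy between the minima at the two ends of the path at B3LYP-D3(BJ)/def2-SVP in the gas phase that comes to -37.1 kcal/mol.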